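`C[N-:5][N+:9]#[C:7]c1ccc(C#N)cc1.C1C[C:4](=[O:3])C1`

The bonds to make are C7-O3 and N5-C4, and the work is set out in this drawing: `C[N-:5][N+:9]#[C:7]c1ccc(C#N)cc1.C1C[C:4](=[O:3])C1>>C[N:5]1[N:9]=[C:7](c2ccc(C#N)cc2)[O:3][C:4]12CCC2`. The step drawn here, read from left to right, is a 1,3-dipolar cycloaddition of a nitrile imine to a carbonyl group.

Read the partners the way you would when planning a synthesis. On the left, N5 carries a methyl group and a negative charge, and it is joined to N9, which carries a positive charge. N9 is tied by a triple bond to C7, and C7 holds a benzene ring with a cyano group opposite the point of attachment. The other partner is a ketone in a four-membered ring: C4 is the carbonyl carbon and O3 its oxygen.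

On the right, both charges are gone. Go round the new ring from N5: N9, C7, O3, C4 and back to N5, five atoms in all. C4 now belongs to both rings, a spiro centre, and it carries O3 and N5. O3-C4 drops to a single bond. C7-N9 is drawn triple on the left and double on the right. N5 and N9 are joined on both sides of the drawing, and the methyl group and the cyano group keep their places.

That is the bookkeeping. For the numbers to come, the level is B3LYP-D3(BJ)/def2-SVP in the gas phase, the energies are given in electronic energy and a barrier is counted from the complex of the two partners, unless something else is named. For the bonds, the bond orders are of Wiberg's kind, in the IAO basis.

Take the atoms that have to meet, C7 with O3 and N5 with C4: 26% of the way along the stretch of the path in which the bonds change, the electronic energy at B3LYP-D3(BJ)/def2-SVP in the gas phase lies 9.6 kcal/mol above the complex of the two partners; C7-O3 measures 2.27 Å (bond order 0.11), N5-C4 measures 2.34 Å (0.17).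

How high is the climb to the transition state? The calculation gives an 11.5 kcal/mol barrier in electronic energy above the complex of the two partners at B3LYP-D3(BJ)/def2-SVP in the gas phase. Beside it stands a 12.0 kcal/mol barrier in electronic energy above the complex of the two partners at ωB97M-V/def2-TZVP//B3LYP-D3(BJ)/def2-SVP in the gas phase.

Where does that transition state lie on the way? 42% of the stretch of the path in which the bonds change lies before the transition state.

How far have the forming bonds got there, in bond order? At the transition state the two forming bonds stand, on average, at 27% of their change in bond order; under 40% counts as early and over 60% as late, so it is early; the per cent of the stretch measures something else, the place on the way. The path has a single stage.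

Now back to C7-O3 and N5-C4, the two new bonds of the ring: 99% of the way along the stretch of the path in which the bonds change, the electronic energy at B3LYP-D3(BJ)/def2-SVP in the gas phase lies 31.6 kcal/mol below the complex of the two partners; C7-O3 measures 1.44 Å (bond order 0.97), N5-C4 measures 1.56 Å (0.91). The path goes on beyond the point at 99% of that stretch: the energy there is still 11.3 kcal/mol above the minimum at the product end of the path. The computed step as a whole comes to a reaction energy of -42.9 kcal/mol in electronic energy between the minima at the two ends of the path at B3LYP-D3(BJ)/def2-SVP in the gas phase.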